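`C[C@:2]1([CH:4]=O)[CH:1]=[CH:7][CH:3]=[C:9]1c1ccc(Cl)cc1`

Both reactions share one skeleton and one event. A five-membered ring runs C2, C1, C7, C3, C9 and back to C2, with C1-C7 and C3-C9 drawn as double bonds. C2 carries a methyl group and a formyl group, and the formyl carbon C4 moves from C2 to its ring neighbour C9, as we see in `C[C@:2]1([CH:4]=O)[CH:1]=[CH:7][CH:3]=[C:9]1c1ccc(Cl)cc1>>C[C:2]1=[CH:1][CH:7]=[CH:3][C@@:9]1(c1ccc(Cl)cc1)[CH:4]=O` and in `C[C@@:2]1([CH:4]=O)[CH:1]=[CH:7][CH:3]=[C:9]1C1CCCC1>>C[C:2]1=[CH:1][CH:7]=[CH:3][C@:9]1(C1CCCC1)[CH:4]=O`. In that one step C4-C9 forms and C4-C2 breaks. Around the ring, C2-C1 and C3-C7 each rise to a double bond, while C9-C3 and C7-C1 each drop to a single bond.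

What we alter is the group on C9: a 4-chlorophenyl ring in one member, a cyclopentyl ring in the other. That group stands directly on an atom that gains a bond, at the arriving end of the migration. So let us write our open questions on the board. How high is the barrier in each member? How far has each bond come at the transition state? What charges sit on the reacting atoms? Where does each step end?

We begin with the barrier. What follows is electronic energy at ωB97M-V/def2-TZVP on geometries from B3LYP-D3(BJ)/def2-SVP in the gas phase wherever nothing else is named, with each barrier counted from the reactant at its lowest located minimum. In the calculation, from the cyclopentyl member to the 4-chlorophenyl member the barrier in electronic energy above the reactant at its lowest located minimum at ωB97M-V/def2-TZVP//B3LYP-D3(BJ)/def2-SVP in the gas phase goes up by 2.7 kcal/mol, from 14.3 kcal/mol to 17.0 kcal/mol.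

Now we put the two transition states side by side. Charges are IAO charges and bond orders are Wiberg bond orders in the IAO basis, at B3LYP-D3(BJ)/def2-SVP. The altered group stands on C9. The bond to ask about now is C4-C9, the one that closes onto that carbon, and with it the charges on the three atoms at the migrating centre. How do the two members compare there? The two members are about the same in the share of its change in bond order that C4-C9 has made, the charge on C4, the charge on C2 and the charge on C9, all at the transition state.

Then we walk across to C2, the ring atom that C4 is leaving. How far has C4-C2 gone in each member? The share of its change in bond order that C4-C2 has made at the transition state of the 4-chlorophenyl member, 59%, is larger than that at the transition state of the cyclopentyl member, 52%. And where along the path do these saddle points stand? The transition state is central in both members.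

Each product has C4 on C9, beside the varied group, with the methyl group on C2 now attached to a ring double bond. Where do the two steps end? The reaction energy in electronic energy between the separate, relaxed molecules of the two sides at ωB97M-V/def2-TZVP//B3LYP-D3(BJ)/def2-SVP in the gas phase for the 4-chlorophenyl member, 3.6 kcal/mol, is higher than that for the cyclopentyl member, -1.0 kcal/mol.

One calculated pair of barriers remains for us to write on the board. The barrier in electronic energy above the reactant at its lowest located minimum at B3LYP-D3(BJ)/def2-SVP in the gas phase for the 4-chlorophenyl member, 17.0 kcal/mol, is higher than that for the cyclopentyl member, 13.8 kcal/mol.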